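The discussion starts at the reactant end of the path, with the anion `C[C:8](C)(c1cc(F)cc(F)c1)[C:4](=[O:9])[N-:7][Br:1]`. Here C8 is a quaternary carbon: it carries two methyl groups and a difluorophenyl ring, and its fourth bond goes to the carbonyl carbon C4. C4 also bears O9 and N7, and N7 bears the formal negative charge and the bromine atom Br1. The whole step is drawn as `C[C:8](C)(c1cc(F)cc(F)c1)[C:4](=[O:9])[N-:7][Br:1]>>C[C:8](C)(c1cc(F)cc(F)c1)[N:7]=[C:4]=[O:9].[Br-:1]`. As drawn, from left to right, this step is a Hofmann rearrangement of an N-haloamide anion to an isocyanate and a halide ion. On the right of the arrow stand an isocyanate, `CC(C)(N=C=O)c1cc(F)cc(F)c1`, and a bromide ion, `[Br-]`.

Of the bonds that form or break, C8-N7 forms, while C8-C4 and N7-Br1 break. C4-N7 rises to a double bond in the drawing. C8 exchanges its neighbour C4 for N7, and the two methyl groups and the ring stay on C8 on both sides of the arrow. As drawn, the formal negative charge moves from N7 to the bromide ion. N7 takes part in two of the three bonds, and C8 likewise. The drawing leaves open how these changes are spaced along the path and what they cost in energy.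

Two conventions apply to the numbers that come next. Unless something else is named, an energy here is an electronic energy at B3LYP-D3(BJ)/ma-def2-SVP (with p functions on hydrogen) in a conductor-like polarizable continuum model of water and a barrier is counted from the minimum at the reactant end of the path; the geometries were optimised in that medium too. Bond orders are Wiberg bond orders in the IAO basis and charges are IAO charges.

Where does the transition state lie? The transition state lies at 33% of the stretch of the path in which the bonds change. How far have C8-N7, C8-C4 and N7-Br1 come at that point? Early or late is judged here by the bond orders: on average the three forming and breaking bonds have come 42% of their way at the transition state (early under 40%, late over 60%), which makes it central; the place on the way, in per cent of the stretch, is a second measure. Now the atoms C8, N7 and Br1, with C4 beside them. At these atoms, the point at 33% of the stretch of the path in which the bonds change has an electronic energy at B3LYP-D3(BJ)/ma-def2-SVP (with p functions on hydrogen) in a conductor-like polarizable continuum model of water of 14.0 kcal/mol above the minimum at the reactant end of the path, with 2.27 Å for C8-N7 (bond order 0.19), 1.87 Å for C8-C4 (0.47), 2.49 Å for N7-Br1 (0.37). Which of the two bonds at N7 has come further at the transition state? At the transition state, N7-Br1 is further along than C8-N7. How high is the climb? The calculation gives a barrier that comes to 14.0 kcal/mol in electronic energy above the minimum at the reactant end of the path at B3LYP-D3(BJ)/ma-def2-SVP (with p functions on hydrogen) in a conductor-like polarizable continuum model of water. Beside it stands a barrier that comes to 20.4 kcal/mol in electronic energy above the minimum at the reactant end of the path at ωB97M-V/def2-TZVP//B3LYP-D3(BJ)/ma-def2-SVP (with p functions on hydrogen) in a conductor-like polarizable continuum model of water.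

Do the bonds change together or one after the other? Along the path C8-C4 changes before C8-N7, and along the path C8-N7 lags behind N7-Br1. Each bond has its own mark on the stretch: N7-Br1 has made half of its change by 29% of the stretch of the path in which the bonds change; C8-C4 has made half of its change by 34% of that stretch; C8-N7 has made half of its change by 62% of that stretch. The path has a single stage.

Attention now passes to C8 and its two partners, C4 and N7. For these atoms, the point at 76% of the stretch of the path in which the bonds change has an electronic energy at B3LYP-D3(BJ)/ma-def2-SVP (with p functions on hydrogen) in a conductor-like polarizable continuum model of water of 14.7 kcal/mol below the minimum at the reactant end of the path, with 1.78 Å for C8-N7 (bond order 0.66), 2.21 Å for C8-C4 (0.09), 3.01 Å for N7-Br1 (0.01). From the point at 76% of that stretch the energy has 30.7 kcal/mol yet to fall to the minimum at the product end of the path. The step has a -45.4 kcal/mol reaction energy in electronic energy between the minima at the two ends of the path at B3LYP-D3(BJ)/ma-def2-SVP (with p functions on hydrogen) in a conductor-like polarizable continuum model of water.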